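Look at the step as drawn, class: `C1N(c2c(Cl)cc[c:9]c2N(C(=O)c2ccc(o2)Br)C[CH:6]=[CH2:8])CCN(C1)C>>o1c(ccc1C(N1c2[c:9]([C@@H:6]([CH2:8])C1)ccc(Cl)c2N1CCN(C)CC1)=O)Br`. C9 is the radical centre on the aryl ring, and the ring carbon next to it carries the amide nitrogen. That nitrogen bears two groups: the carbonyl group of the bromofuran and an allyl group, whose inner alkene carbon is C6 and whose terminal carbon is C8. The other neighbour of the nitrogen-bearing ring carbon carries the methylpiperazine ring, and the ring carbon beyond that carries the chlorine.

The reaction is a five-membered ring closure by an aryl radical onto an allyl group.

So what has to change? One bond forms: C6-C9 ties the allyl group to the aryl ring. C8-C6 turns into a single bond, and in the product the radical centre is C8. Two questions are open now. How long is the new bond at the saddle point? And what does the alkene bond look like there?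

Take the new bond. At the transition state the calculation gives C6-C9 at 2.28 Å in the transition structure, and the optimised product has C6-C9 measuring 1.52 Å at the path's end.

Now the alkene bond, in three pictures side by side: a C8-C6 distance of 1.32 Å at the path's start, a C8-C6 distance of 1.35 Å at the saddle point and a C8-C6 distance of 1.48 Å at the path's end.

How high is the climb to that saddle point? For the energies, take the setting: gas-phase free energy (298 K, 1 atm, low modes treated after Grimme), with barriers measured from the starting minimum. Energies and geometries are those of OrbMol v2, a neural network potential. The calculation yields a barrier of 4.3 kcal/mol. And where does the step finish? For the whole step you have a -31.8 kcal/mol reaction energy between the minima at either end. The path began from one initial conformer. The potential was trained to match ωB97M-V with def2-TZVPD.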